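What is the barrier of the step below, and which numbers can stand for it? In the six-membered ring of `CC(=O)N(C)[C:3]1=[C:1](C)[CH2:4][S@:7](=O)[O:2][CH2:8]1`, C3 carries an amide nitrogen with a methyl and an acetyl group, and C1 carries a methyl group. C1 and C3 share the ring double bond. C4 is a methylene that joins C1 to S7, and C8 is a methylene that joins C3 to O2. S7 also bears a doubly bonded oxygen and is joined to O2. The step as drawn is `CC(=O)N(C)[C:3]1=[C:1](C)[CH2:4][S@:7](=O)[O:2][CH2:8]1>>CC(=O)N(C)[C:3]([C:1](C)=[CH2:4])=[CH2:8].O=[S:7]=[O:2]`. The step drawn here, read from left to right, is a retro-hetero-Diels-Alder loss of sulfur dioxide from a sultine to a diene. C4-S7 and C8-O2 break. C1-C3 drops to a single bond, C4-C1 and C3-C8 each rise to a double bond, and O2-S7 gains double-bond character. The reacting atoms form a ring of six atoms at the transition state, in the endo shape.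

From these structures the forecaster reasoned that the carbon-sulfur bond was the weak point. The methyl and amide groups on the developing diene should stabilise the conjugated product. The nitrogen lone pair should also donate into the forming diene and ease the transition state somewhat. The fragmentation should be uphill in electronic energy, since two bonds would be traded for one strong pi bond plus the relaxation of sulfur dioxide.

Energies need a convention. Unless something else is named, barriers are counted from the reactant at its lowest located minimum and given in electronic energy, in the gas phase, at ωB97M-V/def2-TZVP//B3LYP-D3(BJ)/def2-SVP. The calculation gives a barrier of 24.2 kcal/mol in electronic energy above the reactant at its lowest located minimum at ωB97M-V/def2-TZVP//B3LYP-D3(BJ)/def2-SVP in the gas phase. The blind forecast of 23.0 kcal/mol for the barrier in electronic energy above the reactant at its lowest located minimum at ωB97M-V/def2-TZVP//B3LYP-D3(BJ)/def2-SVP in the gas phase turned out 1.2 kcal/mol too low, which counts as a hit.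

Next comes the starting point of the count. The minimum at the reactant end of the path is a second zero, and counting from it yields a barrier of 20.5 kcal/mol in electronic energy above the minimum at the reactant end of the path at ωB97M-V/def2-TZVP//B3LYP-D3(BJ)/def2-SVP in the gas phase.

Now the level of theory, with the structures left as they stand. Keeping the structures of the saddle point and of the minima on both sides as B3LYP-D3(BJ)/def2-SVP gave them, the barrier in electronic energy above the reactant at its lowest located minimum in the gas phase is 20.2 kcal/mol at B3LYP-D3(BJ)/def2-SVP, 19.1 kcal/mol at B3LYP-D3(BJ)/6-31G(d), 25.0 kcal/mol at M06-2X/def2-TZVP and 24.2 kcal/mol at ωB97M-V/def2-TZVP. Each single-point level can also be set against the level of the geometry. For the small basis set, in electronic energy in the gas phase, the change from B3LYP-D3(BJ)/def2-SVP to B3LYP-D3(BJ)/6-31G(d)//B3LYP-D3(BJ)/def2-SVP lowers the barrier, counted from the reactant at its lowest located minimum, by 1.1 kcal/mol. For the other functional, in electronic energy in the gas phase, the change from B3LYP-D3(BJ)/def2-SVP to M06-2X/def2-TZVP//B3LYP-D3(BJ)/def2-SVP raises the barrier, counted from the reactant at its lowest located minimum, by 4.8 kcal/mol.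

There remains the place where the step leads. The path shows a 4.8 kcal/mol reaction energy in electronic energy between the minima at the two ends of the path at ωB97M-V/def2-TZVP//B3LYP-D3(BJ)/def2-SVP in the gas phase. The path also shows a 6.3 kcal/mol reaction energy in electronic energy between the minima at the two ends of the path at B3LYP-D3(BJ)/def2-SVP in the gas phase. The step has a 10.8 kcal/mol reaction energy in electronic energy between the separate, relaxed molecules of the two sides at ωB97M-V/def2-TZVP//B3LYP-D3(BJ)/def2-SVP in the gas phase. The blind forecast of 6.0 kcal/mol for the reaction energy in electronic energy between the separate, relaxed molecules of the two sides at ωB97M-V/def2-TZVP//B3LYP-D3(BJ)/def2-SVP in the gas phase turned out 4.8 kcal/mol too low.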